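`O=[c:8]1[o:3][n:2][c:5]([CH2:9]c2ccc(-c3ccc(Br)cc3)cc2)[o:6]1`

Let us start with four bonds, C9-N2, C9-C5, N2-O3 and C8-O6: which of them must be made, and which broken? Here is the step as drawn: `O=[c:8]1[o:3][n:2][c:5]([CH2:9]c2ccc(-c3ccc(Br)cc3)cc2)[o:6]1>>O=[C:8]=[O:3].Brc1ccc(-c2ccc([CH2:9][N:2]=[C:5]=[O:6])cc2)cc1`. As drawn, from left to right, this step is a loss of carbon dioxide from a dioxazolone to an isocyanate (the Lossen type). Take the left side, which is one molecule. You see a five-membered ring of C8, O3, N2, C5 and O6. C8 is bonded to both ring oxygens, O3 and O6, and it carries a carbonyl oxygen outside the ring. O3 is bonded to N2, N2 is double-bonded to C5, and C5 closes the ring through O6. What hangs on the ring? C5 bears C9, a methylene carbon with two hydrogens. C9 is joined to a benzene ring, which carries a second benzene ring in the para position, and that second ring has a bromine para to the link between the rings. Now the right side: how many molecules do you count? Two. One is carbon dioxide, made of C8, its carbonyl oxygen and O3. The other is the isocyanate, a chain running from C9 through N2 and C5 to O6, with the bromine-bearing pair of rings on C9. Which bond is new? C9-N2 forms, as C9 passes from C5 to N2. Which bonds are gone? C9-C5 breaks, N2-O3 breaks, and C8-O6 breaks. What becomes of the bonds between ring atoms that stay partners? C5-O6 rises to a double bond in the isocyanate, and O3-C8 rises to a double bond in carbon dioxide. Electronic energies in the gas phase are used throughout; the geometries come from B3LYP-D3(BJ)/def2-SVP and stay the same at both levels; each reaction energy is taken between the separate, relaxed molecules of the two sides. From B3LYP/def2-SVP to B3LYP-D3(BJ)/def2-SVP this step's reaction energy goes from -41.8 kcal/mol to -38.5 kcal/mol, a shift of +3.3 kcal/mol. In this class, with 256 steps counted, the median shift is +3.5 kcal/mol, with eight of ten between +3.2 kcal/mol and +4.2 kcal/mol; this step is among those counted and lies inside that span. For a further step of this class, the reaction energy at B3LYP-D3(BJ)/def2-SVP is estimated as the one at B3LYP/def2-SVP plus 3.5 kcal/mol; 0.7 kcal/mol is the margin, as far as that span reaches from the median; the margin tells how well the one level can stand in for the other in this class, not how accurate either is. On this step: -41.8 kcal/mol plus 3.5 kcal/mol gives -38.3 kcal/mol, against -38.5 kcal/mol at B3LYP-D3(BJ)/def2-SVP; the difference, 0.2 kcal/mol, is inside the margin.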